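The forecaster could see the drawn structures of both sides, the list of bonds that change, the level of theory and the medium; it could see no computed energy, distance or bond order. The step in question is `N#CC[C:6]1=[C:5](C(F)(F)F)[CH2:7][S:9](=O)(=O)[CH2:1]1>>N#CC[C:6]([C:5](C(F)(F)F)=[CH2:7])=[CH2:1].O=[S:9]=O`. The step drawn here, read from left to right, is a cheletropic loss of sulfur dioxide from a 3-sulfolene to a diene.

The reactant is a ring of five atoms: the sulfur S9, which carries two oxygens, the methylene carbons C1 and C7, and the two carbons C5 and C6, joined by the ring double bond. The trifluoromethyl group stands on C5 and the cyanomethyl group on C6. C7 is bonded to C5, and C1 is bonded to C6. In the same step C7-S9 and C1-S9 break, C7-C5 rises to a double bond, C6-C1 rises to a double bond, and C5-C6 drops to a single bond. The products are the diene `C=C(CC#N)C(=C)C(F)(F)F` and sulfur dioxide, `O=S=O`.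

From these structures the forecaster pictured the two carbon-sulfur bonds stretching together. The forecaster assumed that neither substituent would take part in the breaking bonds. The forecaster judged that both would leave the emerging diene slightly less electron-rich, and that this would raise the barrier a little above that of a simple sulfolene. The forecaster reasoned that a good deal of bond breaking would have to come before the diene gained its conjugation, so the transition state should sit central on the path. The forecaster also reasoned that the side bearing the trifluoromethyl group would be stiffer, so C7-S9 should be slightly less stretched than C1-S9.

The path comes first. The path has a single stage, and the saddle point on it carries a single imaginary frequency of 323i cm-1. Of the stretching of the two breaking bonds in the imaginary mode, C7-S9 makes up 49%.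

Next come the two distances to sulfur. The ring opens from a C7-S9 distance of 1.84 Å at the reactant end of the path and a C1-S9 distance of 1.84 Å. The optimised saddle point has a C7-S9 distance of 2.38 Å at the transition state. The forecast of 2.33 Å for C7-S9 came out 0.05 Å too short, which counts as a hit. The second carbon-sulfur bond stands at a C1-S9 distance of 2.23 Å. The forecast of 2.38 Å for C1-S9 came out 0.15 Å too long, which counts as a hit. The guess that C7-S9 would be less stretched than C1-S9 does not hold, however: at the saddle point C7-S9 is the longer bond.

Distances alone leave the electronic side of the step open. Charges are IAO charges and bond orders are Wiberg bond orders in the IAO basis. On the sulfur atom the calculation sets a charge of 1.93 e on S9 at the reactant end of the path beside a charge of 1.54 e on S9 at the transition state. The methylene carbon C7 has a charge of -0.44 e on C7 at the reactant end of the path and a charge of -0.30 e on C7 at the transition state. Its counterpart C1 has a charge of -0.45 e on C1 at the reactant end of the path and a charge of -0.34 e on C1 at the transition state.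

The bonds themselves can then be read at the saddle point. The two bonds to sulfur show a bond order of 0.31 for C7-S9 and a bond order of 0.38 for C1-S9. The carbon chain of the coming diene shows a bond order of 1.40 for C7-C5, a bond order of 1.35 for C6-C1 and a bond order of 1.41 for C5-C6. Set against the two ends of the path, C7-S9 stands at 58% of its change in bond order, and C1-S9 stands at 50% of its change in bond order. The two breaking bonds have made 54% of their change in bond order on average. The blind forecast that the transition state would be central holds: the saddle point is central.

What remains is the height of the step. Energies are given in electronic energy at B3LYP-D3(BJ)/def2-SVP in the gas phase, unless something else is named, and a barrier is counted from the reactant at its lowest located minimum. For the step as a whole, the calculation arrives at a reaction energy in electronic energy between the separate, relaxed molecules of the two sides at B3LYP-D3(BJ)/def2-SVP in the gas phase that comes to 6.3 kcal/mol. Three other energy evaluations come ahead of the main one. One of them yields a barrier of 31.2 kcal/mol in electronic energy above the reactant at its lowest located minimum at M06-2X/def2-TZVP//B3LYP-D3(BJ)/def2-SVP in the gas phase. Another yields a barrier of 23.1 kcal/mol in electronic energy above the reactant at its lowest located minimum at B3LYP/6-31G(d)//B3LYP-D3(BJ)/def2-SVP in the gas phase. The third yields a barrier of 22.8 kcal/mol in electronic energy above the reactant at its lowest located minimum at B3LYP-D3(BJ)/6-31G(d)//B3LYP-D3(BJ)/def2-SVP in the gas phase. Two continuum media also enter the account. Going from the gas phase to the SMD (solvation model based on density) continuum model of toluene at B3LYP-D3(BJ)/def2-SVP, in electronic energy, raises the barrier, counted from the reactant at its lowest located minimum, by 1.6 kcal/mol. Going from the gas phase to the SMD (solvation model based on density) continuum model of acetonitrile at B3LYP-D3(BJ)/def2-SVP, in electronic energy, raises the barrier, counted from the reactant at its lowest located minimum, by 2.7 kcal/mol. Closing the series stands a barrier of 19.7 kcal/mol in electronic energy above the reactant at its lowest located minimum at B3LYP-D3(BJ)/def2-SVP in the gas phase. The blind forecast of 36.0 kcal/mol for the barrier in electronic energy above the reactant at its lowest located minimum at B3LYP-D3(BJ)/def2-SVP in the gas phase came out 16.3 kcal/mol too high. For steps of this kind the more reliable ωB97M-V/def2-TZVP puts the reaction energy about 9 kcal/mol higher than B3LYP-D3(BJ)/def2-SVP does, which would make it about +15 kcal/mol for this step. ωB97M-V/def2-TZVP also gives this step a barrier of 33.5 kcal/mol.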